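`COC(=O)[C:6](C#N)=[N+:8]=[N-:2].CN(C)C(=O)[C:9]#[N:7]`

You have two bonds to make in this step, C6-C9 and N2-N7, and you can find their atoms in the reaction as drawn: `COC(=O)[C:6](C#N)=[N+:8]=[N-:2].CN(C)C(=O)[C:9]#[N:7]>>COC(=O)[C@:6]1(C#N)[N:8]=[N:2][N:7]=[C:9]1C(=O)N(C)C`. As drawn, from left to right, this step is a 1,3-dipolar cycloaddition of a diazo compound to a nitrile. What stands on the left? The diazo compound has its diazo carbon C6 bonded to a methyl ester group and to a cyano group, and C6 carries the nitrogen chain N8 and N2, with N2 at the open end. The drawing puts a formal positive charge on N8 and a formal negative charge on N2. And its partner? In that molecule the nitrile carbon C9 is bonded to the carbonyl carbon of a dimethylamide group, and a triple bond joins C9 to the nitrile nitrogen N7. What do you find on the right? You find one molecule, a five-membered ring of two carbons and three nitrogens, with no formal charges. Each new bond joins an end of the diazo chain to an end of the nitrile: carbon to carbon at C6-C9, nitrogen to nitrogen at N2-N7. Is any bond lost altogether? None is: C6-N8 drops to a single bond, and C9-N7 drops from a triple to a double bond. Look at C6 in the product: it holds four different groups, namely the ester group, the cyano group, N8 and C9, and the drawing gives it one definite configuration. The energies are electronic, in the gas phase; one set of geometries, optimised at B3LYP-D3(BJ)/def2-SVP, serves both levels; by reaction energy is meant the difference between the separate, relaxed molecules of the two sides. The reaction energy of this step is 1.3 kcal/mol at B3LYP-D3(BJ)/def2-SVP, -1.1 kcal/mol at ωB97M-V/def2-TZVP: the reaction energy shifts by -2.4 kcal/mol; so the reaction energy changes sign with the level. Within the class, over 63 counted steps, the shift has its median at -2.8 kcal/mol; -4.2 kcal/mol to -0.4 kcal/mol holds eight of ten; among those counted, this step lies inside that span. For a further step of this class, take 2.8 kcal/mol off the value at B3LYP-D3(BJ)/def2-SVP, and the result estimates that step's reaction energy at ωB97M-V/def2-TZVP; 2.4 kcal/mol is the margin, that span's farthest reach from its median; it is the shift's spread that the margin measures: how near either level comes to the true value is another matter. Applied to this step, the rule turns 1.3 kcal/mol into -1.5 kcal/mol (less 2.8 kcal/mol); at ωB97M-V/def2-TZVP the calculation gives -1.1 kcal/mol, a gap of 0.4 kcal/mol, inside the margin.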